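The question is which bonds change in the step `CC[C:5](=[O:9])/[C:7](OC(=O)OC)=[C:6](/C)[O:1][SiH3:4]>>CC/[C:5]([O:9][SiH3:4])=[C:7](\OC(=O)OC)[C:6](C)=[O:1]`, between which atoms, and what barrier the step has.

On the left, C6 bears a methyl group and O1, and O1 bears the silyl group, whose silicon atom Si4 carries three hydrogens. C6 is joined by a double bond to C7. C7 bears the oxygen of a methyl carbonate group, and the atoms of that group carry no labels of change. C7 is joined by a single bond to C5, a carbonyl carbon that bears an ethyl group and a double bond to O9. As drawn, C5 and O1 stand on the same side of the double bond between C7 and C6.

As drawn, from left to right, this step is a 1,5-shift of a silyl group between the two oxygens of a silyl enol ether of a 1,3-dicarbonyl compound.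

Si4 starts on O1 and ends on O9: O1-Si4 breaks and O9-Si4 forms. The other four changes lie in the chain of atoms that links the two oxygens. C6-O1 rises to a double bond, and C7-C6 drops to a single bond. C5-C7 rises to a double bond, and O9-C5 drops to a single bond. The product is therefore again a silyl enol ether, with its carbonyl group now at the other end of the chain: C6 is a ketone carbon bearing the methyl group, while C5 bears the ethyl group and the silylated oxygen O9. C7 still bears the carbonate oxygen, and Si4 still carries its three hydrogens. As drawn, O9 and C6 stand on the same side of the new double bond.

Gas phase, electronic energies, barriers from the reactant at its lowest located minimum; the geometries come from B3LYP-D3(BJ)/def2-SVP. +0.6 kcal/mol: by so much this step's barrier moves from B3LYP-D3(BJ)/def2-SVP, 5.3 kcal/mol, to ωB97M-V/def2-TZVP, 5.9 kcal/mol. In its class, 96 steps computed alike, the same change comes to +0.1 kcal/mol in the median and to between -0.4 kcal/mol and +0.6 kcal/mol in eight of ten: this step lies at the upper edge of that span. Between B3LYP-D3(BJ)/def2-SVP and ωB97M-V/def2-TZVP the class's median move is small, +0.1 kcal/mol: on a next step of this class computed alike it is the allowance that counts: 0.5 kcal/mol around the barrier at B3LYP-D3(BJ)/def2-SVP with the median added, as in eight of ten or more of these steps. On this step itself 5.3 kcal/mol with the median added gives 5.4 kcal/mol, 0.5 kcal/mol from the 5.9 kcal/mol at ωB97M-V/def2-TZVP: within that allowance; without the median added the miss is 0.6 kcal/mol; this step is itself among the 96 steps counted.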